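A: In `CO[C:2](=[CH2:1])[CH2:8][N+:5](C)(C)[O-:6]>>CO[C:2]([CH2:1][O:6][N:5](C)C)=[CH2:8]` the bonds to make and break are C1-O6 and C8-N5: C1-O6 forms, C8-N5 breaks.

B: And the double bond?

A: As drawn, it shifts along the chain of three carbons. C1-C2 drops to a single bond and C2-C8 rises to a double bond. N5 carries a formal positive charge and O6 a formal negative one, and the drawn product has neither charge.

A: As drawn, from left to right, this step is a [2,3]-Meisenheimer rearrangement of an allylic amine oxide.

B: How high is the saddle point of this step? And when we say "the barrier", which energy do we mean, and counted from where?

A: Let us fix a home for the count: unless the sentence names something else, read every energy as electronic energy at ωB97M-V/def2-TZVP on geometries from B3LYP-D3(BJ)/def2-SVP in the gas phase and every barrier as measured from the reactant at its lowest located minimum. On that footing, the calculation gives a barrier that comes to 27.7 kcal/mol above the reactant at its lowest located minimum, in electronic energy at ωB97M-V/def2-TZVP//B3LYP-D3(BJ)/def2-SVP in the gas phase.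

B: That is the bare electronic energy. What happens with the vibrations added, one term at a time?

A: With zero-point energy, the saddle point stands at a barrier that comes to 25.7 kcal/mol above the reactant at its lowest located minimum, in electronic energy with zero-point energy at ωB97M-V/def2-TZVP//B3LYP-D3(BJ)/def2-SVP in the gas phase.

B: And enthalpy?

A: Enthalpy brings a barrier that comes to 25.7 kcal/mol above the reactant at its lowest located minimum, in enthalpy at ωB97M-V/def2-TZVP//B3LYP-D3(BJ)/def2-SVP in the gas phase.

B: Now free energy, with every vibration kept harmonic.

A: That treatment yields a barrier that comes to 26.1 kcal/mol above the reactant at its lowest located minimum, in free energy (harmonic, 1 atm) at ωB97M-V/def2-TZVP//B3LYP-D3(BJ)/def2-SVP in the gas phase.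

B: What does the treatment of low modes after Grimme do to the vibrations?

A: It gives each vibration an entropy between that of a harmonic oscillator and that of a free rotor, closer to the rotor the softer the vibration, while zero-point energy and enthalpy stay harmonic. With it, the calculation arrives at a barrier that comes to 25.8 kcal/mol above the reactant at its lowest located minimum, in free energy (low modes after Grimme, 1 atm) at ωB97M-V/def2-TZVP//B3LYP-D3(BJ)/def2-SVP in the gas phase.

B: Then the standard state. What do the two treatments give there?

A: The harmonic treatment has a barrier that comes to 26.1 kcal/mol above the reactant at its lowest located minimum, in free energy (harmonic, 1 M) at ωB97M-V/def2-TZVP//B3LYP-D3(BJ)/def2-SVP in the gas phase. The Grimme treatment has a barrier that comes to 25.8 kcal/mol above the reactant at its lowest located minimum, in free energy (low modes after Grimme, 1 M) at ωB97M-V/def2-TZVP//B3LYP-D3(BJ)/def2-SVP in the gas phase.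

B: This is one molecule, with no partner to separate from. What other starting point is there for the count?

A: The minimum at the reactant end of the path is a starting point of its own. Counted from there, the saddle point has a barrier that comes to 27.3 kcal/mol above the minimum at the reactant end of the path, in electronic energy at ωB97M-V/def2-TZVP//B3LYP-D3(BJ)/def2-SVP in the gas phase.

B: Where does the step lead?

A: The step has a reaction energy that comes to -14.2 kcal/mol between the minima at the two ends of the path, in electronic energy at B3LYP-D3(BJ)/def2-SVP in the gas phase. It also has a reaction energy that comes to -10.0 kcal/mol between the minima at the two ends of the path, in electronic energy at ωB97M-V/def2-TZVP//B3LYP-D3(BJ)/def2-SVP in the gas phase.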